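`COC(=O)Oc1ccc([C:8]#[N+:4][S-:5])cc1.Cl[C:7]#[CH:6]`

Two bonds have to be made and none has to be broken, the new ones being C8-C7 and S5-C6, in the reaction as drawn: `COC(=O)Oc1ccc([C:8]#[N+:4][S-:5])cc1.Cl[C:7]#[CH:6]>>COC(=O)Oc1ccc(-[c:8]2[n:4][s:5][cH:6][c:7]2Cl)cc1`. The step drawn here, read from left to right, is a 1,3-dipolar cycloaddition of a nitrile sulfide to an alkyne. The first reactant, `COC(=O)Oc1ccc([C:8]#[N+:4][S-:5])cc1`, is a benzene ring with two substituents para to each other. One is a methyl carbonate group, attached to the ring through oxygen. The other is the nitrile sulfide unit, whose carbon C8 is joined directly to the ring and by a triple bond to N4, and N4 in turn carries S5. Formal charges are drawn on that unit, positive on N4 and negative on S5. The second reactant, `[CH:6]#[C:7]Cl`, is a two-carbon alkyne: C7 carries the chlorine, C6 carries the hydrogen, and a triple bond joins them. On the product side stands one molecule, `COC(=O)Oc1ccc(-[c:8]2[n:4][s:5][cH:6][c:7]2Cl)cc1`, drawn with no formal charges. Its new five-membered ring is made up of C8, N4, S5, C6 and C7. C8-N4 and C7-C6, triple on the reactant side, are drawn there as ring bonds. Within that ring the benzene ring on C8 and the chlorine on C7 stand on neighbouring atoms, the hydrogen on C6 stands next to S5, and S5 and N4 carry no substituent. A reaction energy is the difference between the separate, relaxed molecules of the two sides; the geometries come from B3LYP-D3(BJ)/def2-SVP and stay the same at both levels; electronic energies in the gas phase are used throughout. From M06-2X/def2-TZVP to ωB97M-V/def2-TZVP this step's reaction energy goes from -83.2 kcal/mol to -90.5 kcal/mol: the reaction energy shifts by -7.3 kcal/mol. In this class, with 396 steps counted, shifts run from -7.8 kcal/mol to -5.9 kcal/mol in eight cases of ten, with a median of -6.8 kcal/mol; this step is among those counted and lies inside that span. Given a further step of the class, the class's rule gives that step's reaction energy at ωB97M-V/def2-TZVP as the one at M06-2X/def2-TZVP less 6.8 kcal/mol; 1.0 kcal/mol is the margin, that span's farthest reach from its median; the margin is on the shift between the two levels alone, not on how accurate either level is. Applied to this step, the rule turns -83.2 kcal/mol into -90.0 kcal/mol (less 6.8 kcal/mol), against -90.5 kcal/mol at ωB97M-V/def2-TZVP, a gap of 0.5 kcal/mol, inside the margin.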